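Start with `C[c:6]1[cH:9][c:4](O)[n:7][nH:8]1`, a five-membered ring. C6 carries a methyl group and is bonded to N8, which bears a hydrogen, and to C9. C4 carries the hydroxyl group and sits between C9 and N7. N7 and C6 are both neighbours of N8 and share no bond in the reactant.

In the product `C[C:6]12[N:7]([C:4](O)=[CH:9]1)[NH:8]2` the new bond C6-N7 forms. That closes a ring of three atoms out of C6, N7 and N8, fused to a ring of four atoms out of C6, N7, C4 and C9. No bond breaks as drawn.

The forecaster reasoned that the delocalized ring would have to be given up for two small fused rings. It reasoned that the methyl and hydroxyl groups would be spectators that could not compensate for this. The forecaster expected a product-like saddle point, so the forming bond should already be pulled in toward its single-bond length. The forecaster also expected the barrier to be in the range of costly thermal isomerizations of this sort.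

How close are the two atoms at the saddle point? This level of theory gives C6-N7 at 1.89 Å at the transition state, against C6-N7 at 1.47 Å at the product end of the path. On the distance: the blind forecast of 1.92 Å for C6-N7 at the transition state came out 0.03 Å too long, which counts as a hit.

How far has the bond come? Note on definitions: the charges are IAO charges and the bond orders are of Wiberg's kind, in the IAO basis, at B3LYP-D3(BJ)/def2-SVP. By that count C6-N7 stands at 39% of its change in bond order at the transition state, and the transition state is early. In bond order, that is earlier than the product-like saddle point the forecaster expected. The calculation also shows that the path runs in one stage.

Now the energies; convention for these notes: unless something else is named, an energy here is an electronic energy at ωB97M-V/def2-TZVP on geometries from B3LYP-D3(BJ)/def2-SVP in the gas phase, and a barrier is counted from the minimum at the reactant end of the path. The calculation gives a barrier of 95.3 kcal/mol, and the step ends at a reaction energy of 73.9 kcal/mol between the minima at the two ends of the path at ωB97M-V/def2-TZVP. On the height of the climb: the blind forecast of 82.0 kcal/mol for the barrier at ωB97M-V/def2-TZVP came out 13.3 kcal/mol too low.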